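Let us write the step on the board, `CC[B:6](CC)[CH2:3][C:7](c1ccco1)=[O:9]>>CC[B:6](CC)[O:9][C:7](c1ccco1)=[CH2:3]`, and begin with the bonds that have to be made and broken: B6-O9 forms and B6-C3 breaks. On the left, boron is bonded to the methylene carbon C3, and C3 is bonded to the carbonyl carbon C7, which carries the furan ring and the double bond to O9. On the right, boron is bonded to O9, C7-O9 drops to a single bond, and C3-C7 rises to a double bond. Boron keeps its two ethyl groups on both sides. The step drawn here, read from left to right, is a 1,3-shift of boron from carbon to oxygen in an alpha-boryl ketone.

We have one set of structures to work with. The saddle point and the minima on both sides are optimised at B3LYP-D3(BJ)/def2-SVP in gas phase, and each other level here is a single point on those structures. So we have some open questions. How high is the saddle point above the ketone on the left? Where does the oxygen-bound product lie? And how large is the shift in the barrier when we read these same structures at another level?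

Unless the sentence names something else, read every energy as electronic energy at B3LYP-D3(BJ)/def2-SVP in the gas phase and every barrier as measured from the reactant at its lowest located minimum. The climb to the saddle point comes to a 9.4 kcal/mol barrier in electronic energy above the reactant at its lowest located minimum at B3LYP-D3(BJ)/def2-SVP in the gas phase. The step as a whole comes with a reaction energy of -16.4 kcal/mol in electronic energy between the reactant and the product, each at its lowest located minimum at B3LYP-D3(BJ)/def2-SVP in the gas phase.

Now we hold the structures still and take a second functional on the same basis set. The saddle point now stands at a 10.2 kcal/mol barrier in electronic energy above the reactant at its lowest located minimum at ωB97X-D/def2-SVP//B3LYP-D3(BJ)/def2-SVP in the gas phase. The step as a whole now has a reaction energy of -13.7 kcal/mol in electronic energy between the reactant and the product, each at its lowest located minimum at ωB97X-D/def2-SVP//B3LYP-D3(BJ)/def2-SVP in the gas phase. What is the shift in the barrier? With B3LYP-D3(BJ)/def2-SVP as the reference, ωB97X-D/def2-SVP//B3LYP-D3(BJ)/def2-SVP moves the barrier, counted from the reactant at its lowest located minimum, by no more than 0.8 kcal/mol, in electronic energy in the gas phase: the two values count as about the same.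

Next we keep that second functional and give it another basis set, on the same structures again. Here the saddle point stands at a 13.0 kcal/mol barrier in electronic energy above the reactant at its lowest located minimum at ωB97X-D/6-311+G(d,p)//B3LYP-D3(BJ)/def2-SVP in the gas phase. For the step as a whole we now write down a reaction energy of -11.4 kcal/mol in electronic energy between the reactant and the product, each at its lowest located minimum at ωB97X-D/6-311+G(d,p)//B3LYP-D3(BJ)/def2-SVP in the gas phase. And the shift in the barrier this time? With B3LYP-D3(BJ)/def2-SVP as the reference, ωB97X-D/6-311+G(d,p)//B3LYP-D3(BJ)/def2-SVP gives a barrier, counted from the reactant at its lowest located minimum, that is 3.6 kcal/mol higher, in electronic energy in the gas phase.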